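Question: for the cycloaddition `C[C:2]([CH:7]=[CH2:5])=[CH2:9].O=C1CC[CH:3]=[C:6]1Br>>C[C:2]1=[CH:7][CH2:5][C@:6]2(Br)C(=O)CC[C@@H:3]2[CH2:9]1`, how high is the barrier at each of several levels of theory, and by how much does each differ from the level at which the geometries were optimised?

Answer. Start with the groups on the reacting atoms. In the diene `C[C:2]([CH:7]=[CH2:5])=[CH2:9]` the inner carbon C2 carries a methyl group, while C7 carries only hydrogen; the two ends, C5 and C9, are methylene carbons. In the second reactant `O=C1CC[CH:3]=[C:6]1Br` the reacting double bond C6-C3 lies inside a five-membered ring. C6 bears the bromine atom and is bonded directly to the carbonyl carbon; C3 bears one hydrogen and is bonded to a ring methylene group.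

Two bonds form. C5-C6 forms at the carbon that carries bromine, and C9-C3 forms at the carbon that carries hydrogen. In the diene, C5-C7 drops to a single bond, C2-C9 drops to a single bond, and C7-C2 rises to a double bond. In the ring ketone, C6-C3 drops to a single bond. The product `CC1=CC[C@]2(Br)C(=O)CC[C@@H]2C1` has a new six-membered ring joined to the five-membered ring along that bond, with the methyl group on the remaining double bond. At the saddle point the reacting atoms form a ring of six atoms, and the arrangement is exo.

The saddle point and the minima on both sides were optimised at B3LYP-D3(BJ)/def2-SVP; every other level is a single point on those geometries. What does the geometry's own level give for the barrier? What do the other levels give? Which way, and by how much, does each differ from the geometry's own level?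

The convention for the energies comes before any of them: barriers are counted from the separated molecules; unless something else is named they are given in electronic energy, in the gas phase, at B3LYP-D3(BJ)/def2-SVP.

For the climb to this saddle point the calculation gives a barrier of 14.6 kcal/mol in electronic energy above the separated molecules at B3LYP-D3(BJ)/def2-SVP in the gas phase. With the dispersion term left out, the result is a barrier of 26.4 kcal/mol in electronic energy above the separated molecules at B3LYP/def2-SVP//B3LYP-D3(BJ)/def2-SVP in the gas phase. With the dispersion term kept and the other basis set, the single points yield a barrier of 14.5 kcal/mol in electronic energy above the separated molecules at B3LYP-D3(BJ)/6-31G(d)//B3LYP-D3(BJ)/def2-SVP in the gas phase. The next level in the series has a barrier of 17.9 kcal/mol in electronic energy above the separated molecules at M06-2X/6-31G(d)//B3LYP-D3(BJ)/def2-SVP in the gas phase. The remaining one comes out as a barrier of 22.6 kcal/mol in electronic energy above the separated molecules at ωB97X-D/def2-TZVP//B3LYP-D3(BJ)/def2-SVP in the gas phase.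

The reaction energies belong to a separate question: what separates the product from the two reactants? The geometry's own level finds a -44.7 kcal/mol reaction energy in electronic energy between the separate, relaxed molecules of the two sides at B3LYP-D3(BJ)/def2-SVP in the gas phase. The triple-zeta single points have a -42.9 kcal/mol reaction energy in electronic energy between the separate, relaxed molecules of the two sides at ωB97X-D/def2-TZVP//B3LYP-D3(BJ)/def2-SVP in the gas phase.

Now the differences, in the same order of levels. As for the dispersion term, at B3LYP-D3(BJ)/def2-SVP, in electronic energy, the D3(BJ) dispersion term lowers the barrier, counted from the separated molecules, by 11.8 kcal/mol. Going from B3LYP-D3(BJ)/def2-SVP to B3LYP-D3(BJ)/6-31G(d)//B3LYP-D3(BJ)/def2-SVP, in electronic energy in the gas phase, moves the barrier, counted from the separated molecules, by 0.1 kcal/mol, which counts as about the same. Going from B3LYP-D3(BJ)/def2-SVP to M06-2X/6-31G(d)//B3LYP-D3(BJ)/def2-SVP, in electronic energy in the gas phase, raises the barrier, counted from the separated molecules, by 3.3 kcal/mol. Going from B3LYP-D3(BJ)/def2-SVP to ωB97X-D/def2-TZVP//B3LYP-D3(BJ)/def2-SVP, in electronic energy in the gas phase, raises the barrier, counted from the separated molecules, by 8.0 kcal/mol.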